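How high is the barrier of `[CH2:3]=[N+:7]=[N-:1].C[C:6]#[C:4]c1cccnc1>>C[C:6]1=[C:4](c2cccnc2)[N:1]=[N:7][CH2:3]1`, and what does its transition state look like?

The forecaster's first thought on seeing these structures was that the carbon end of the dipole should be its more electron-rich end. As drawn, from left to right, this step is a 1,3-dipolar cycloaddition of a diazo compound to an alkyne. Partner A is `[CH2:3]=[N+:7]=[N-:1]`, which bears N1, C3 and N7, and partner B is `C[C:6]#[C:4]c1cccnc1`, which bears C4 and C6.

Let us read the drawing slowly before going on. C3 is the methylene end of partner A, N7 stands in the middle and N1 sits at the other end. On partner B the triple bond runs between C6 and C4. C6 bears the methyl group and C4 bears the pyridine ring. Two bonds form, C3-C6 and N1-C4. C3-N7 drops to a single bond, and C6-C4 is drawn as a double bond in the product. The product holds a ring of five atoms, with a double bond between the two nitrogens.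

Now back to the forecaster, who had only this drawing to work from. From that first thought the forecaster reasoned that the carbon-carbon bond should run ahead of the nitrogen-carbon bond. The forecaster reasoned that the ring nitrogen should make the alkyne somewhat poorer in electrons and trim the barrier. It reasoned that the methyl group on the internal alkyne would bring a cost of its own, and that the favourable geometry of a terminal alkyne would be missing. The forecaster judged that these effects would leave a barrier typical of diazo additions to moderately activated alkynes. The forecaster reasoned that the large release of energy in making the ring should give an early transition state. It expected both forming bonds to be long, and it expected the carbon-carbon bond to be somewhat shorter than the nitrogen-carbon bond. The forecaster concluded that bond formation would be far from complete at the saddle point.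

Let us turn to the calculation and begin with the geometry, the simplest thing to picture. The optimised saddle point has C3-C6 at 2.18 Å at the transition state. The forecast of 2.25 Å for C3-C6 turned out 0.07 Å too long, which counts as a hit. At the other forming bond the calculation has N1-C4 at 2.47 Å, and the forecast of 2.50 Å for N1-C4 turned out 0.03 Å too long, which counts as a hit. The same two bonds finish as C3-C6 at 1.49 Å at the product end of the path and N1-C4 at 1.44 Å.

Lengths alone leave open how far the electrons have moved, so we need a second measure. The charges are IAO charges and the bond orders are of Wiberg's kind, in the IAO basis, at B3LYP-D3(BJ)/def2-SVP. The two forming bonds carry a bond order of 0.34 for C3-C6 at the transition state and a bond order of 0.20 for N1-C4. Alongside them stand a bond order of 1.30 for C3-N7, a bond order of 2.44 for C6-C4 and a bond order of 2.33 for N7-N1. C3-C6 has made 33% of its change in bond order, and N1-C4 has made 18% of its change in bond order. The two forming bonds have made 25% of their change in bond order on average. The blind forecast that the transition state would be early holds: the saddle point is early. Along the path the bonds change in one stage, and along the path C3-C6 changes before N1-C4.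

What about the charge between the two molecules? Partner A has given up 0.12 e of charge at the transition state, and partner B has taken up 0.12 e of charge at the transition state. On partner A the path starts from C3 with a charge of -0.42 e at the reactant end of the path, and the saddle point has C3 with a charge of -0.29 e at the transition state. For the nitrogen end the pair is N1 with a charge of -0.16 e at the reactant end of the path and N1 with a charge of -0.08 e at the transition state.

The frontier orbitals come next. Partner A has the HOMO of partner A at -6.1 eV at B3LYP-D3(BJ)/def2-SVP and the LUMO of partner A at -1.4 eV at B3LYP-D3(BJ)/def2-SVP. Partner B has the HOMO of partner B at -6.5 eV at B3LYP-D3(BJ)/def2-SVP and the LUMO of partner B at -1.2 eV at B3LYP-D3(BJ)/def2-SVP. Across the two molecules the calculation has a gap of 4.9 eV from the HOMO of partner A to the LUMO of partner B at B3LYP-D3(BJ)/def2-SVP and a gap of 5.1 eV from the HOMO of partner B to the LUMO of partner A at B3LYP-D3(BJ)/def2-SVP.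

Now for the energy, which was your first question. Here the level is ωB97M-V/def2-TZVP//B3LYP-D3(BJ)/def2-SVP in the gas phase, energies are told in electronic energy and a barrier is measured from the separated molecules, save where something else is named. The saddle point can be split into its parts. Partner A takes an electronic distortion energy of partner A of 15.6 kcal/mol at B3LYP-D3(BJ)/def2-SVP in the gas phase. Partner B takes an electronic distortion energy of partner B of 11.1 kcal/mol at B3LYP-D3(BJ)/def2-SVP in the gas phase. Against these stands an electronic interaction energy of -11.4 kcal/mol between the two distorted partners at the transition state at B3LYP-D3(BJ)/def2-SVP in the gas phase. The 15.6 kcal/mol of electronic energy to distort partner A, the 11.1 kcal/mol of electronic energy to distort partner B and the electronic interaction energy of -11.4 kcal/mol between them add up to the barrier of 15.3 kcal/mol in electronic energy above the separated molecules at B3LYP-D3(BJ)/def2-SVP in the gas phase. For the step as a whole the calculation has a reaction energy of -55.3 kcal/mol in electronic energy between the separate, relaxed molecules of the two sides at ωB97M-V/def2-TZVP//B3LYP-D3(BJ)/def2-SVP in the gas phase.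

That brings us to the height you asked about. The barrier in electronic energy above the separated molecules in the gas phase, always with the saddle point and the minima on both sides as optimised at B3LYP-D3(BJ)/def2-SVP, comes to 15.3 kcal/mol at B3LYP-D3(BJ)/def2-SVP, 19.6 kcal/mol at B3LYP/6-31G(d), 17.3 kcal/mol at M06-2X/6-31G(d), 14.7 kcal/mol at PBE0-D3(BJ)/def2-SVP and 19.0 kcal/mol at ωB97M-V/def2-TZVP. The blind forecast of 13.0 kcal/mol for the barrier in electronic energy above the separated molecules at ωB97M-V/def2-TZVP//B3LYP-D3(BJ)/def2-SVP in the gas phase turned out 6.0 kcal/mol too low.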